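`CCC[C:8]#[N+:7][CH-:4][C:9](OC)=[O:5]`

In the reactant, C8 carries a propyl group and is joined by a triple bond to N7, which bears a positive formal charge. N7 is bonded to C4, a carbon with one hydrogen and a negative formal charge. C4 is bonded to C9, the carbon of a methyl ester group: C9 holds the methoxy group and the carbonyl oxygen O5. The reaction as drawn is `CCC[C:8]#[N+:7][CH-:4][C:9](OC)=[O:5]>>CCC[c:8]1[n:7][cH:4][c:9](OC)[o:5]1`. As drawn, from left to right, this step is a ring closure of a C-acyl nitrile ylide to an oxazole. Along the chain from C8 through N7, C4 and C9 to O5 there are five atoms, so a bond between the two terminal atoms closes a ring. The product holds a five-membered ring that carries the propyl group and the methoxy group, with no formal charge on any atom. C8-O5 forms as the new bond. C9-O5 drops to a single bond, and C4-C9 rises to a double bond. C8-N7, a triple bond in the reactant, is a ring bond in the product. N7 is bonded to both C8 and C4 on each side of the arrow. O5, terminal in the reactant, lies between C8 and C9 in the ring. The hydrogen stays on C4.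

The path from the reactant comes next. What follows is electronic energy at B3LYP-D3(BJ)/def2-SVP in the gas phase, with each barrier counted from the minimum at the reactant end of the path, wherever nothing else is named. Bond orders are Wiberg bond orders in the IAO basis. The path runs in one stage. Where on this path does the transition state lie? The transition state comes at 36% of the stretch of the path in which the bonds change. For the atoms C8 and O5, 36% into the stretch of the path in which the bonds change, the electronic energy at B3LYP-D3(BJ)/def2-SVP in the gas phase stands at 8.9 kcal/mol above the minimum at the reactant end of the path; C8-O5 is 2.19 Å long (bond order 0.26). How far has the forming bond come at that point? Early or late is judged here by the bond order: the forming bond has come 21% of its way at the transition state (early under 40%, late over 60%), which makes it early; the place on the way, in per cent of the stretch, is a second measure. How high is the barrier? In the calculation, the climb comes out as an 8.9 kcal/mol barrier in electronic energy above the minimum at the reactant end of the path at B3LYP-D3(BJ)/def2-SVP in the gas phase, next to a 6.3 kcal/mol barrier in electronic energy above the minimum at the reactant end of the path at ωB97M-V/def2-TZVP//B3LYP-D3(BJ)/def2-SVP in the gas phase. Where along the stretch does C8-O5 reach half of its change? C8-O5 reaches half of its change at 63% of the stretch of the path in which the bonds change. Turning again to C8-O5, 96% into the stretch of the path in which the bonds change, the electronic energy at B3LYP-D3(BJ)/def2-SVP in the gas phase stands at 11.7 kcal/mol below the minimum at the reactant end of the path; C8-O5 is 1.48 Å long (bond order 0.95). From the point at 96% of that stretch the energy has 7.1 kcal/mol yet to fall to the minimum at the product end of the path. The calculation gives a -18.8 kcal/mol reaction energy in electronic energy between the minima at the two ends of the path at B3LYP-D3(BJ)/def2-SVP in the gas phase. On the same geometries the more reliable ωB97M-V/def2-TZVP gives this step a reaction energy of -26.7 kcal/mol.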